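How far has the moving hydrogen travelled at the transition state of this step? The reaction as drawn is `c1cc([C:7]#[N+:6][CH-:4]/[CH:9]=[CH:5]\[CH3:10])ccn1>>c1cc(/[CH:7]=[N:6]/[CH:4]=[CH:9]\[CH:5]=[CH2:10])ccn1`. As drawn, from left to right, this step is a [1,6] shift of hydrogen from a methyl group, cis to the dipole on the far carbon of the vinyl group, to the nitrile carbon of a C-vinyl nitrile ylide, giving a 2-azatriene.

Reading the drawing from the left, the ring is a pyridine, and its carbon opposite the ring nitrogen is attached to C7. C7 is triply bonded to the positively charged N6, and N6 is joined to C4, which bears the formal negative charge. From C4 the chain runs on through C9 and C5 to the methyl carbon C10, and C10 holds H10. In the product, the former H10 is bonded to C7, and the formal charges are gone.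

One bond breaks, H10-C10, and one forms, H10-C7. The drawing asks for more along the chain: C10-C5 rises to a double bond, C5-C9 drops to a single bond, C9-C4 rises to a double bond, and N6-C7 drops from a triple to a double bond. H10 leaves one end of this chain for the other.

Several questions stand open. Where does H10 stand between C10 and C7 at the transition state? Has one of the two bonds come further than the other? What becomes of the bonds of the chain? Does the moving hydrogen change its charge on the way?

The two ends of the path supply the reference lengths, H10-C10 at 1.10 Å at the reactant end of the path and H10-C7 at 1.10 Å at the product end of the path. The optimised structure between them has 1.45 Å for H10-C7 and 1.29 Å for H10-C10 at the transition state. Charges are IAO charges and bond orders are Wiberg bond orders in the IAO basis. H10-C7 has made 40% of its change in bond order at the transition state, and H10-C10 has made 42% of its change in bond order. In the same structure, H10-C10 and H10-C7 are about equally far along at the transition state, with a synchronicity of 0.98 at the transition state. This is a central transition state.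

Along the chain, the saddle point carries a C10-C5 bond order of 1.25 at the transition state, a C5-C9 bond order of 1.57 and a C9-C4 bond order of 1.29. Next to the nitrogen stands a C4-N6 bond order of 1.44. Along the path the bonds change in one stage.

As for the charge on the moving atom, the calculation has 0.13 e on H10 at the reactant end of the path and 0.12 e on H10 at the transition state.

How high is the climb to this point, and where does the step end? What follows is electronic energy at B3LYP-D3(BJ)/def2-SVP in the gas phase, with each barrier counted from the minimum at the reactant end of the path, wherever nothing else is named. The computed climb comes out as a barrier of 10.6 kcal/mol in electronic energy above the minimum at the reactant end of the path at B3LYP-D3(BJ)/def2-SVP in the gas phase. The step closes with a reaction energy that comes to -18.3 kcal/mol in electronic energy between the minima at the two ends of the path at B3LYP-D3(BJ)/def2-SVP in the gas phase.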